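What does the step `C[C@@H:7]1[O:2][C:8](=O)[CH2:6][CH:4]=[C:9]1c1cccc(C(F)(F)F)c1>>C/[CH:7]=[C:9](\c1cccc(C(F)(F)F)c1)[CH:4]=[CH2:6].O=[C:8]=[O:2]` do to its bonds, and what margin belongs on a further step of its kind?

C6-C8 and C7-O2 are the two bonds that break, and no pair of atoms that stand apart in the reactant is joined in the products. The step drawn here, read from left to right, is a retro-hetero-Diels-Alder loss of carbon dioxide from a 3,6-dihydro-2-pyranone to a diene.

The reactant is a cyclic ester with a six-membered ring that holds one oxygen atom and one carbon-carbon double bond. Its carbonyl carbon C8 carries the exocyclic oxygen and is bonded to the ring oxygen O2 and to the methylene carbon C6. C6 is joined to C4, a ring carbon with one hydrogen, and C4 is double-bonded to C9. C9 carries a phenyl ring with a trifluoromethyl group in the meta position and is bonded to C7. C7 is a stereocentre with a methyl group and one hydrogen, and it is bonded to O2.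

Two molecules stand on the product side. One is carbon dioxide, in which C8 is bonded to both oxygen atoms, and O2-C8 rises to a double bond. The other is an open-chain diene. C6-C4 rises to a double bond, which leaves C6 a terminal methylene. C4-C9 drops to a single bond, the link between the two double bonds. C9-C7 rises to a double bond, and C7 is no longer a stereocentre; it is drawn with its methyl group cis to the aryl ring on C9.

Both levels are run on one set of geometries, from B3LYP-D3(BJ)/def2-SVP; a reaction energy is the difference between the separate, relaxed molecules of the two sides; all energies are electronic energies in the gas phase. This step's reaction energy reads 3.9 kcal/mol at B3LYP-D3(BJ)/def2-SVP and -2.8 kcal/mol at B3LYP-D3(BJ)/def2-TZVP: a shift of -6.7 kcal/mol; the two levels give the reaction energy opposite signs. Within the class, over 492 counted steps, the same change of level shifts the reaction energy by -6.4 kcal/mol in the median, by -7.1 kcal/mol to -5.9 kcal/mol in eight of ten; this step is among those counted and lies inside that span. For a further step in this class, its reaction energy at B3LYP-D3(BJ)/def2-SVP less 6.4 kcal/mol stands for the one at B3LYP-D3(BJ)/def2-TZVP, give or take 0.7 kcal/mol, as far as that span reaches from the median; the margin is on the shift between the two levels alone, not on how accurate either level is. Worked on this step, 3.9 kcal/mol less 6.4 kcal/mol makes -2.5 kcal/mol; the value computed at B3LYP-D3(BJ)/def2-TZVP is -2.8 kcal/mol, 0.3 kcal/mol away, inside the margin. On the same geometries ωB97M-V/def2-TZVP gives this step a reaction energy of +3.1 kcal/mol. Whether the step is uphill or downhill therefore depends on the level.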